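Let us begin with what you can read off the drawing, the groups on and next to the reacting atoms: `COc1cccc([C:1](=[O:5])[CH:6]=[C:3]=[O:8])c1.[CH:2]#[CH:9]>>COc1cccc(-[c:1]2[o:5][cH:2][cH:9][c:3](=[O:8])[cH:6]2)c1`. As drawn, from left to right, this step is a [4+2] cycloaddition of an alpha-oxoketene with an alkyne to a 4H-pyran-4-one.

Take the left side, and look at the larger molecule. What sits on C1? You find a benzene ring with a methoxy group meta to the point of attachment, then O5 on a double bond, and C6 on a single bond. C1 is a ketone carbon. And next door? C6 carries one hydrogen and is doubly bonded to C3. What sits on C3? Only C6 and O8, each on a double bond, with no hydrogen: this is the ketene end of the molecule. The second molecule on the left is acetylene, with C2 and C9 triply bonded and one hydrogen on each.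

On the right you have one molecule. Its six-membered ring runs C1, O5, C2, C9, C3, C6, with O8 as the ketone oxygen on C3 and the methoxyphenyl group on C1. Which bonds are new? You count two: O5-C2 forms between the ketone oxygen and one acetylene carbon, and C3-C9 forms between the ketene carbon and the other. Which bonds break? None: every pair of atoms joined on the left is still joined on the right. What changes is the order of some bonds. O5-C1 drops to a single bond, and so does C6-C3. C1-C6 rises to a double bond. C2-C9 drops from a triple to a double bond.

The energies are electronic, in the gas phase; each reaction energy is taken between the separate, relaxed molecules of the two sides; both levels are run on one set of geometries, from B3LYP-D3(BJ)/def2-SVP. The reaction energy of this step is -63.9 kcal/mol at B3LYP-D3(BJ)/def2-SVP, -56.5 kcal/mol at ωB97M-V/def2-TZVP: the reaction energy shifts by +7.4 kcal/mol. For this class (277 counted steps), shifts run from +4.5 kcal/mol to +7.2 kcal/mol in eight cases of ten, with a median of +6.0 kcal/mol; this step is among those counted and lies over that span. Given a further step of the class, its reaction energy at B3LYP-D3(BJ)/def2-SVP plus 6.0 kcal/mol stands for the one at ωB97M-V/def2-TZVP; the margin is 1.5 kcal/mol, as far as that span reaches from the median; it is the shift's spread that the margin measures: how near either level comes to the true value is another matter. For this step the rule yields -63.9 kcal/mol plus 6.0 kcal/mol, that is -57.9 kcal/mol, where ωB97M-V/def2-TZVP gives -56.5 kcal/mol; 1.4 kcal/mol apart, inside the margin; since the margin is the span's longer side, a step beyond the end nearer the median can still lie inside it.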